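Notes to self on the ring contraction `C=[c:6]1o[cH:8][c:2](N)[c:4]1=C>>C=[C:6]1O[CH:8]1[C:2](N)=[C:4]=C`. The forecaster could see the two drawn structures, the list of bonds that change, the level and the medium. It could see nothing from the calculation itself, neither an energy nor a length.

What the drawings show. The reactant `C=[c:6]1o[cH:8][c:2](N)[c:4]1=C` is a five-membered ring with one oxygen. C6 and C4 are neighbours in that ring and each carries a methylene group outside it. C2 carries the amino group, and C8 stands between the ring oxygen and C2. In the product `C=[C:4]=[C:2](N)[CH:8]1O[C:6]1=C`, C6, C8 and the oxygen make a three-membered ring, while C2 and C4 belong to an open chain of cumulated double bonds. Between the two pictures C6-C8 forms and C6-C4 breaks. With C2 counted in, the reacting atoms make a ring of four.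

Now the forecast. The forecaster reasoned that the product would lie high above the reactant. It thought that the small ring with its outside double bond would be costly, and that the cumulated diene would give up the conjugation of the five-membered ring. In the forecaster's view the amino group and the ring oxygen could help somewhat, but it judged that neither would remove that cost. The forecaster concluded that the transition state should therefore be late and should look like the product. It expected C6-C4 to be stretched a good deal, and it expected C6-C8 to be present in part but still long. The forecaster argued that a carbon-carbon single bond would have to be given up and conjugation sacrificed, so the barrier should be large.

Next, the saddle point as the calculation has it. The geometry gives C6-C8 at 1.60 Å and C6-C4 at 1.94 Å at the transition state. A word on definitions for what comes now: by bond order is meant the Wiberg bond order in the IAO basis, by charge the IAO charge, at B3LYP-D3(BJ)/def2-SVP on the data set's geometries. On how much each bond has changed: C6-C8 stands at 71% of its change in bond order at the transition state, and C6-C4 stands at 55% of its change in bond order. For the pair, the two forming and breaking bonds have made 63% of their change in bond order on average. The calculation also gives a synchronicity of 0.87 at the transition state.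

For the energies the convention is this: what follows is electronic energy at B3LYP-D3/TZVP in the gas phase wherever nothing else is named, with each barrier counted from the reactant as the data set optimised it on its own. The energies are the RGD1 data set's own, at B3LYP-D3/TZVP; the set assigned the saddle point to this reaction with a trained classifier and reports no path followed from it at a DFT level; bond orders and charges are ours, at B3LYP-D3(BJ)/def2-SVP on the data set's geometries. The calculation gives a barrier of 88.5 kcal/mol in electronic energy at B3LYP-D3/TZVP in the gas phase (above the reactant as the data set optimised it on its own). The two sides differ by a reaction energy of 44.8 kcal/mol in electronic energy at B3LYP-D3/TZVP in the gas phase (between the molecules of the two sides, each as the data set optimised it on its own). For the way back the calculation gives a reverse barrier of 43.7 kcal/mol in electronic energy at B3LYP-D3/TZVP in the gas phase (above the product as the data set optimised it on its own).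

Verdicts, item by item. On the character of the saddle point: the blind forecast that the transition state would be late holds: this is a late transition state. On the new bond: the blind forecast of 1.95 Å for C6-C8 at the transition state came out 0.35 Å too long. On the bond that is given up: the forecast of 2.15 Å for C6-C4 came out 0.21 Å too long. On the height: the blind forecast of 55.0 kcal/mol for the barrier in electronic energy at B3LYP-D3/TZVP in the gas phase (above the reactant as the data set optimised it on its own) came out 33.5 kcal/mol too low.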